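`[CH:6]1([C:4](=[O:7])[NH:1][c:3]2sc(-c3ccccc3)c[c:2]2C(N)=O)CCCC1`

A phenyl group sits on the thiophene ring at a carbon bonded to the ring sulfur. On the other side of that sulfur lies C3, and C2 beside it bears a primary carboxamide. C3 is bonded to N1, which carries H1 and the carbonyl carbon C4, while C4 holds O7 and C6 of a cyclopentyl ring. The moving part is the bond C4-N1. The motion is a rotation around the bond from carbon to nitrogen of an N-aryl amide. Start and end share one set of bonds. OrbMol v2 (a neural network potential) gave the energies and coordinates.

The forecaster took the cost of the turn to be the loss of amide resonance as the nitrogen lone pair swung out of line with the carbonyl. The start was read as the disfavoured amide form, with C3 pressed against the cyclopentyl group in a clash that probably twisted the thiophene out of plane. The end was judged the usual arrangement, helped by a hydrogen bond from H1 to the oxygen of the carboxamide on C2 and by O7 sitting near the ring sulfur in a flat, conjugated layout. These contacts and the relief of strain were taken to add to the ordinary preference of an anilide-like amide, placing the end well below the start. The barrier from the stable form was estimated from secondary aryl amides in the gas phase, with the electron-accepting acylated thiophene weakening nitrogen donation a little and the hydrogen bond partly surviving at the saddle. Subtracting the energy gap left a modest barrier from the unfavourable start. At the saddle, C4-N1 was thought to lose its partial double bond and stretch.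

The side of O7 is held by H1 before the turn and by C3 after the turn. The torsion angle O7-C4-N1-H1 moves from about 5° before the turn to 72° at the saddle and to about 180° after the turn, and the dihedral angle O7-C4-N1-C3 passes from about 180° before the turn to -72° at the saddle point and to about 0° after the turn. At the transition state both groups on N1 lean toward O7, one on each face of the carbonyl plane. At the transition state C4-N1 stands at 1.45 Å; it is 1.39 Å before the turn and 1.37 Å after the turn. The guess of 1.44 Å for the axis at the saddle point proved 0.01 Å too short. The total of the bond angles around N1 reads about 350° in the transition state, against 360° before the turn and 360° after the turn. C4-O7 is 1.21 Å before the turn, 1.20 Å at the saddle and 1.22 Å after the turn. The tilt about C3-N1, counted from flat, goes from about 15° before the turn to about 20° at the transition state and to about 0° after the turn. The group joined through C4-C6 turns as well.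

Counting starts at the starting form, in gas-phase electronic energy. The turn costs a barrier of 11.5 kcal/mol. The path began from a single initial conformer. For the barrier the forecast came to 12.0 kcal/mol, 0.5 kcal/mol too high. Counted from the start, the final form is 7.5 kcal/mol lower. For end minus start the forecast was -6.5 kcal/mol, 1.0 kcal/mol too high. The potential approximates ωB97M-V/def2-TZVPD. The end form faces a barrier of 19.0 kcal/mol for the way back. Just one of the two ways over the top was followed.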